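`C[N:8]([CH2:2][NH:1]N)[CH2:9]C`

A: Start with the ring of four reacting atoms at the saddle point: N1, C2, N8 and C9. The reactant is `C[N:8]([CH2:2][NH:1]N)[CH2:9]C`. The methylene C2 links the hydrazine nitrogen N1 to the amine nitrogen N8, and N8 also carries a methyl group and the ethyl group, attached through C9.

B: And the products?

A: `[CH2:2]=[N:8]C` and `C[CH2:9][NH:1]N`. C9-N8 breaks and C9-N1 forms, so the ethyl group passes from one nitrogen to the other. C2-N1 breaks. C2-N8 rises to a double bond, which leaves the imine fragment.

B: So one molecule becomes two, and every change lies on those four atoms. Where do the structures come from?

A: The saddle point and the minima on both sides were optimised at B3LYP-D3(BJ)/def2-SVP. The other levels are single points on those structures.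

B: Then my questions. How high is the barrier at the level of the geometries? What does each of the other levels make of it? Which way does each shift go, and by how much?

A: The convention comes before any value: energies are given in electronic energy at B3LYP-D3(BJ)/def2-SVP in the gas phase, unless something else is named, and a barrier is counted from the minimum at the reactant end of the path. For the ethyl transfer the calculation finds an 88.6 kcal/mol barrier in electronic energy above the minimum at the reactant end of the path at B3LYP-D3(BJ)/def2-SVP in the gas phase.

B: Now the same name without the dispersion term.

A: There we have an 89.7 kcal/mol barrier in electronic energy above the minimum at the reactant end of the path at B3LYP/def2-SVP//B3LYP-D3(BJ)/def2-SVP in the gas phase.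

B: And the two levels with the other basis set?

A: One of them yields a 95.3 kcal/mol barrier in electronic energy above the minimum at the reactant end of the path at M06-2X/def2-TZVP//B3LYP-D3(BJ)/def2-SVP in the gas phase. The remaining one comes out with a 93.5 kcal/mol barrier in electronic energy above the minimum at the reactant end of the path at ωB97M-V/def2-TZVP//B3LYP-D3(BJ)/def2-SVP in the gas phase.

B: What about the energy between the two ends of the path?

A: The geometries' own level has a reaction energy in electronic energy between the minima at the two ends of the path at B3LYP-D3(BJ)/def2-SVP in the gas phase that comes to 14.6 kcal/mol. Leaving out the dispersion term, one obtains a reaction energy in electronic energy between the minima at the two ends of the path at B3LYP/def2-SVP//B3LYP-D3(BJ)/def2-SVP in the gas phase that comes to 12.6 kcal/mol. Next comes a reaction energy in electronic energy between the minima at the two ends of the path at M06-2X/def2-TZVP//B3LYP-D3(BJ)/def2-SVP in the gas phase that comes to 13.9 kcal/mol. After that stands a reaction energy in electronic energy between the minima at the two ends of the path at ωB97M-V/def2-TZVP//B3LYP-D3(BJ)/def2-SVP in the gas phase that comes to 13.1 kcal/mol.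

B: Now the shifts in the barrier, in the same order of levels.

A: As for dispersion, at B3LYP-D3(BJ)/def2-SVP, in electronic energy, the D3(BJ) dispersion term lowers the barrier, counted from the minimum at the reactant end of the path, by 1.1 kcal/mol. Set against B3LYP-D3(BJ)/def2-SVP, M06-2X/def2-TZVP//B3LYP-D3(BJ)/def2-SVP raises the barrier, counted from the minimum at the reactant end of the path, by 6.7 kcal/mol, both in electronic energy in the gas phase. Set against B3LYP-D3(BJ)/def2-SVP, ωB97M-V/def2-TZVP//B3LYP-D3(BJ)/def2-SVP raises the barrier, counted from the minimum at the reactant end of the path, by 4.9 kcal/mol, both in electronic energy in the gas phase.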